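`CC(C)(C)/[C:7](C)=[S+:6]/[O-:8].FC(F)(F)[C:4]#[CH:5]`

A tert-butyl group and a methyl group sit on C7 in the reaction as drawn, `CC(C)(C)/[C:7](C)=[S+:6]/[O-:8].FC(F)(F)[C:4]#[CH:5]>>CC(C)(C)[C@@:7]1(C)[S:6][O:8][C:4](C(F)(F)F)=[CH:5]1`, and a trifluoromethyl group sits on C4 of the other partner, whose second alkyne carbon, C5, bears one hydrogen. The step drawn here, read from left to right, is a 1,3-dipolar cycloaddition of a sulfine (a thiocarbonyl oxide) to an alkyne. In the sulfine `CC(C)(C)/[C:7](C)=[S+:6]/[O-:8]`, C7 has three neighbours: the quaternary carbon of the tert-butyl group, the methyl carbon and S6, to which it is joined by a double bond. S6 has two neighbours, C7 and O8, and carries a formal positive charge. O8 is a terminal atom, drawn with a single bond to S6 and a formal negative charge. The chain C7, S6, O8 therefore offers a carbon at one end and an oxygen at the other, with sulfur in the middle. In the alkyne `FC(F)(F)[C:4]#[CH:5]`, C4 and C5 are joined by a triple bond, with the trifluoromethyl group on C4 and the hydrogen on C5. Two bonds form in this step, each joining one end of the sulfine to one alkyne carbon: C7-C5 and O8-C4. The carbon end of the sulfine thus meets the hydrogen-bearing alkyne carbon, and the oxygen end meets the carbon with the trifluoromethyl group. C7-S6 drops to a single bond, and C5-C4, a triple bond as drawn in the alkyne, is a double bond in the product. The product `CC(C)(C)[C@:7]1(C)[CH:5]=[C:4](C(F)(F)F)[O:8][S:6]1` is a neutral five-membered ring of C7, S6, O8, C4 and C5. Its C7 now bears four different groups, the tert-butyl group, the methyl group, S6 and C5, and is drawn with one configuration. Barriers from the separated molecules, in electronic energy, in the gas phase, on geometries optimised at B3LYP-D3(BJ)/def2-SVP. This step's barrier reads 21.0 kcal/mol at B3LYP/def2-SVP and 12.3 kcal/mol at B3LYP-D3(BJ)/def2-SVP, a move by -8.7 kcal/mol. The 511 steps of its class computed alike show -8.9 kcal/mol in the median for that change, eight of ten between -10.6 kcal/mol and -6.8 kcal/mol: this step lies inside that span. The barrier at B3LYP/def2-SVP with the class's median added came within 2.1 kcal/mol of the barrier at B3LYP-D3(BJ)/def2-SVP in eight of ten or more of these steps: allow for as much on a next step of the class. For this step the sum is 12.1 kcal/mol and the barrier at B3LYP-D3(BJ)/def2-SVP 12.3 kcal/mol: 0.2 kcal/mol apart, within the allowance. A basis as small as def2-SVP describes oxidised sulfur poorly. With the geometries unchanged, a better level, ωB97M-V/def2-TZVP, gives this step a barrier of 21.9 kcal/mol.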